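In `C/[C:9](=[CH:3]/[C:2](c1ccc([N+](=O)[O-])cc1)=[O:5])[O:6][SiH3:1]>>C[C:9](/[CH:3]=[C:2](/c1ccc([N+](=O)[O-])cc1)[O:5][SiH3:1])=[O:6]`, O5-Si1 forms. O6-Si1 breaks in the same step. As drawn, from left to right, this step is a 1,5-shift of a silyl group between the two oxygens of a silyl enol ether of a 1,3-dicarbonyl compound. The reactant carries the silyl group on O6, and Si1 bears three hydrogens besides that oxygen. O6 stands on C9, which also bears a methyl group and is joined to C3 by a double bond. C3 bears one hydrogen and is joined to C2 by a single bond. C2 is a carbonyl carbon: it holds O5 by a double bond and bears a six-membered benzene ring with a nitro group in the para position. Across the C3-C9 double bond, as drawn, O6 stands on the same side as C2, and the methyl group on the opposite side. The two oxygens are the ends of the five-atom chain O5, C2, C3, C9, O6. Four other bonds along this chain change their order: C2-C3 rises to a double bond, C9-O6 rises to a double bond, O5-C2 drops to a single bond and C3-C9 drops to a single bond. The methyl group, the hydrogen on C3, the benzene ring and its nitro group stand outside the list of changing bonds, and both molecules are neutral overall. In the product, Si1 is bonded to O5, C2 bears O5 and the benzene ring, and C9 is a carbonyl carbon holding O6 and the methyl group; across the new C2-C3 double bond, O5 stands on the same side as C9. The geometries come from B3LYP-D3(BJ)/def2-SVP; the barriers, electronic energies in the gas phase, count from the reactant at its lowest located minimum. Between B3LYP-D3(BJ)/def2-SVP and B3LYP-D3(BJ)/def2-TZVP this step's barrier moves by +0.2 kcal/mol: from 4.8 kcal/mol to 5.0 kcal/mol. Of its class 100 steps are computed alike: for them that move has a median of +0.7 kcal/mol, and eight of ten lie between +0.2 kcal/mol and +1.4 kcal/mol: this step lies at the lower edge of that span. For a next step of this class computed alike: add the class's median to the barrier at B3LYP-D3(BJ)/def2-SVP and allow for 0.7 kcal/mol: in eight of ten or more of these steps the sum lay that near the barrier at B3LYP-D3(BJ)/def2-TZVP. This step's own sum, 5.5 kcal/mol, misses its barrier at B3LYP-D3(BJ)/def2-TZVP by 0.5 kcal/mol: within the allowance; taken as it is, the barrier at B3LYP-D3(BJ)/def2-SVP misses that at B3LYP-D3(BJ)/def2-TZVP by 0.2 kcal/mol; this step is itself among the 100 steps counted.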